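Let us put the step on the board and begin with its bonds: `C[Si](C)(C)C[C:4]([CH:3]=[CH2:6])=[CH2:8].N#C[C:5]#[CH:9]>>C[Si](C)(C)C[C:4]1=[CH:3][CH2:6][CH:9]=[C:5](C#N)[CH2:8]1`. Two bonds form, C6-C9 and C8-C5. C6 and C8 are the two methylene ends of `[CH2:6]=[CH:3][C:4](=[CH2:8])C[Si](C)(C)C`, and C9 and C5 are the two carbons of the triple bond in `[CH:9]#[C:5]C#N`, with the cyano group on C5. The new bonds have company: C6-C3 drops to a single bond, C4-C8 drops to a single bond, and C3-C4 rises to a double bond. C9-C5 is drawn triple on the left and double on the right. No atom leaves either molecule. Reading the product, we count a ring of six carbons, with the trimethylsilylmethyl group on C4 and the cyano group on C5.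

The step drawn here, read from left to right, is a Diels-Alder reaction with an alkyne as the dienophile.

The calculation has a saddle point between the two sides, and there the reacting atoms form a ring of six atoms. This saddle point and the minima on both sides are optimised at B3LYP-D3(BJ)/def2-SVP. Every other level we write on the board is a single point on those optimised structures. So we have three questions. How high is the saddle point? How much energy lies between the two sides of the reaction? And how far do these numbers differ from level to level?

Here the level is B3LYP-D3(BJ)/def2-SVP in the gas phase, energies are told in electronic energy and a barrier is measured from the separated molecules, save where something else is named. For the height of the saddle point, the calculation gives a barrier that comes to 11.3 kcal/mol above the separated molecules, in electronic energy at B3LYP-D3(BJ)/def2-SVP in the gas phase. From the two molecules to the ring, we write down a -69.4 kcal/mol reaction energy between the separate, relaxed molecules of the two sides, in electronic energy at B3LYP-D3(BJ)/def2-SVP in the gas phase.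

Next on the board comes a second entry, on the same structures. Here the saddle point carries a barrier that comes to 13.9 kcal/mol above the separated molecules, in electronic energy at B3LYP-D3(BJ)/def2-TZVP//B3LYP-D3(BJ)/def2-SVP in the gas phase. Let us set that beside our starting number: with B3LYP-D3(BJ)/def2-SVP as the reference, B3LYP-D3(BJ)/def2-TZVP//B3LYP-D3(BJ)/def2-SVP gives a barrier, counted from the separated molecules, that is 2.6 kcal/mol higher, in electronic energy in the gas phase. The reaction as a whole now stands at a -63.0 kcal/mol reaction energy between the separate, relaxed molecules of the two sides, in electronic energy at B3LYP-D3(BJ)/def2-TZVP//B3LYP-D3(BJ)/def2-SVP in the gas phase.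

One more entry goes on the board, again on the same structures. What height does the saddle point have here? The calculation arrives at a barrier that comes to 18.1 kcal/mol above the separated molecules, in electronic energy at M06-2X/def2-TZVP//B3LYP-D3(BJ)/def2-SVP in the gas phase. Again we set it beside our starting number: with B3LYP-D3(BJ)/def2-SVP as the reference, M06-2X/def2-TZVP//B3LYP-D3(BJ)/def2-SVP gives a barrier, counted from the separated molecules, that is 6.8 kcal/mol higher, in electronic energy in the gas phase. For the two sides of the reaction, the entry on the board is a -66.4 kcal/mol reaction energy between the separate, relaxed molecules of the two sides, in electronic energy at M06-2X/def2-TZVP//B3LYP-D3(BJ)/def2-SVP in the gas phase.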